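Notes for later. The forecaster saw the structures, the bonds that change, the level, the medium and what was asked. It saw no number of the calculation: no length, no charge, no energy.

The step as drawn: `C[S:3]C.C1C[CH:2]([F:8])C1>>C[S+:3](C)[CH:2]1CCC1.[F-:8]`. The step drawn here, read from left to right, is a bimolecular alkylation of a sulfide by an alkyl halide to a sulfonium salt. Partner A is `C[S:3]C`, which bears S3, and partner B is `[F:8][CH:2]1CCC1`, which bears C2 and F8.

Reading the drawing: S3 carries two methyl groups, and C2 belongs to a four-membered ring and carries F8. S3-C2 forms and C2-F8 breaks. Two neutral molecules go in, and a cation with a positive sulfur and a fluoride anion come out.

Now the forecast, retold in short. The forecaster reasoned that neutral partners giving a separated pair of charges should make a strongly uphill step, even in a polar continuum. It concluded that such a step would place the transition state close to the products, which would make it late. The forecaster judged that fluoride would be a poor leaving group with a short, strong bond to carbon. It expected the sulfide to be a weak neutral nucleophile. Flattening C2 inside the four-membered ring should add a further cost, and the two ring methylenes beside C2 should impede the approach of S3. The forecaster expected a barrier above that of a typical halide displacement. The forecaster pictured C2-F8 stretched well past its midway point in a late structure. It expected S3-C2 to be well formed but still clearly longer than in the product.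

Now the calculation, one bond at a time, starting with the bond that breaks. The optimised structures have C2-F8 measuring 1.41 Å at the reactant end of the path and C2-F8 measuring 2.10 Å at the transition state. The forecast of 2.05 Å for C2-F8 was 0.05 Å too short, which counts as a hit.

Then the bond that forms. The computed path has S3-C2 measuring 1.83 Å at the product end of the path and S3-C2 measuring 2.42 Å at the transition state. The forecast of 2.35 Å for S3-C2 was 0.07 Å too short, which counts as a hit.

How high is the saddle point? From here on, what follows is electronic energy at ωB97M-V/def2-TZVP on geometries from B3LYP-D3(BJ)/ma-def2-SVP (with p functions on hydrogen) in a conductor-like polarizable continuum model of acetonitrile wherever nothing else is named, with each barrier counted from the complex of the two partners; the geometries were optimised in that medium too. Between its two ends the step comes with a reaction energy of 14.1 kcal/mol in electronic energy between the minima at the two ends of the path at ωB97M-V/def2-TZVP//B3LYP-D3(BJ)/ma-def2-SVP (with p functions on hydrogen) in a conductor-like polarizable continuum model of acetonitrile. For the climb itself, keeping the structures of the saddle point and of the minima on both sides as B3LYP-D3(BJ)/ma-def2-SVP (with p functions on hydrogen) gave them, the barrier in electronic energy above the complex of the two partners in a conductor-like polarizable continuum model of acetonitrile is 34.1 kcal/mol at B3LYP-D3(BJ)/ma-def2-SVP (with p functions on hydrogen), 43.8 kcal/mol at M06-2X/def2-TZVP, 40.0 kcal/mol at PBE0-D3(BJ)/def2-TZVP, 42.8 kcal/mol at ωB97X-D/def2-TZVP and 41.5 kcal/mol at ωB97M-V/def2-TZVP. The blind forecast of 45.0 kcal/mol for the barrier in electronic energy above the complex of the two partners at ωB97M-V/def2-TZVP//B3LYP-D3(BJ)/ma-def2-SVP (with p functions on hydrogen) in a conductor-like polarizable continuum model of acetonitrile was 3.5 kcal/mol too high.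

Next, the frontier orbitals of the two partners. The calculation places the HOMO of partner A at -6.3 eV at B3LYP-D3(BJ)/ma-def2-SVP (with p functions on hydrogen) and the LUMO of partner B at 0.6 eV at B3LYP-D3(BJ)/ma-def2-SVP (with p functions on hydrogen). Comparing the two possible pairings, the gap from the HOMO of partner B to the LUMO of partner A at B3LYP-D3(BJ)/ma-def2-SVP (with p functions on hydrogen), 8.9 eV, is larger than the gap from the HOMO of partner A to the LUMO of partner B at B3LYP-D3(BJ)/ma-def2-SVP (with p functions on hydrogen), 6.8 eV.

For the electron count and the bonds, bond orders are Wiberg bond orders in the IAO basis and charges are IAO charges, at B3LYP-D3(BJ)/ma-def2-SVP (with p functions on hydrogen). Between the two partners, partner A has given up 0.35 e of charge at the transition state, and partner B has taken up 0.35 e of charge at the transition state. Atom by atom, the fluorine shows F8 with a charge of -0.37 e at the reactant end of the path and F8 with a charge of -0.79 e at the transition state. The sulfur shows S3 with a charge of 0.04 e at the reactant end of the path and S3 with a charge of 0.31 e at the transition state. The ring carbon shows C2 with a charge of 0.19 e at the reactant end of the path and C2 with a charge of 0.10 e at the transition state.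

Last question: how far have the two bonds come at the saddle point? The optimised saddle point carries a bond order of 0.43 for S3-C2 and a bond order of 0.26 for C2-F8. Measured against the ends of the path, S3-C2 has covered 46% of the way to its product bond order, and C2-F8 has covered 71% of the way to its product bond order. For the pair, on average the two forming and breaking bonds stand at 58% of their change in bond order. The blind forecast that the transition state would be late does not hold: the transition state is central.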